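`CC(C)(C)[N+:3]([BH3-:6])=[C:9](C)C>>CC(C)(C)[N:3]([BH2:6])[CH:9](C)C`

`C[C:9](C)=[N+:3](c1c(F)c(F)c(F)c(F)c1F)[BH3-:6]>>C[CH:9](C)[N:3](c1c(F)c(F)c(F)c(F)c1F)[BH2:6]`

Each of the two reactions drawn here, read from left to right, is a hydride shift from boron to carbon in the Lewis adduct of a borane and an imine.

Same core in both reactions: C9 carries two methyl groups and is double-bonded to N3, and N3 is bonded to B6, which carries three hydrogens, one of them named H6. As drawn, N3 has a formal positive charge and B6 a formal negative charge, so the tert-butyl member and the pentafluorophenyl member each start from a molecule that is neutral overall. In each member the B6-H6 bond breaks and the H6-C9 bond forms. In the same step, C9-N3 drops to a single bond.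

Now the one group that differs, which stands on N3. In the tert-butyl member it is a tert-butyl group: a carbon bonded to N3 and to three methyl groups. The pentafluorophenyl group is a six-membered carbon ring with fluorine on five of its carbons; the sixth carbon is the point of attachment. Neither group has a bond that forms or breaks. N3, the atom carrying the group, is one end of C9-N3 and lies next to both B6 and C9, the two atoms between which H6 changes partner.

Products, no formal charges: C9 now carries the former H6 and its two methyl groups, an isopropyl group on N3. B6 keeps two hydrogens and its link to N3. N3 has three single bonds, the third going to the tert-butyl or pentafluorophenyl group.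

The numbers compared are electronic energies in the gas phase; each structure is the one optimised at B3LYP-D3(BJ)/def2-SVP, whatever the level of its energy; the zero of both barriers is the reactant at its lowest located minimum; two barriers that lie 1.0 kcal/mol or less apart count as too close to call.

For the tert-butyl member the barrier at M06-2X/def2-TZVP is 20.8 kcal/mol, for the pentafluorophenyl member it is 27.0 kcal/mol: the two lie 6.2 kcal/mol apart, and the tert-butyl member has the lower barrier.

The barriers at ωB97M-V/def2-TZVP are 20.3 kcal/mol for the tert-butyl member and 27.7 kcal/mol for the pentafluorophenyl member; between the two lies a gap of 7.4 kcal/mol, the tert-butyl member being the lower.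

The tert-butyl member's barrier moves by -0.5 kcal/mol from M06-2X/def2-TZVP to ωB97M-V/def2-TZVP, the pentafluorophenyl member's by +0.7 kcal/mol; with its sign, as the pentafluorophenyl member's barrier less the tert-butyl member's, the gap reads +6.2 kcal/mol and then +7.4 kcal/mol: a move of 1.2 kcal/mol.

Taking the counted pairs of the class together, 115 pairs of 80 reactions, barriers move by 0.5 kcal/mol in the median, gaps by 0.4 kcal/mol, each taken without its sign; in eight of ten pairs the gap moves by 0.8 kcal/mol at most; of the 73 pairs whose gap is called at M06-2X/def2-TZVP, the order at ωB97M-V/def2-TZVP is the same in 70, the reverse in none and too close to call in 3; this pair is one of those counted.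

As for a further pair of this class, carry the gap over from M06-2X/def2-TZVP to ωB97M-V/def2-TZVP unchanged and allow 0.8 kcal/mol, which covers eight cases of ten; the barriers themselves move somewhat further: 0.5 kcal/mol in the median against 0.4 kcal/mol, less than twice as far; what is counted is what the change of level does to a pair's gap, not the error of either level.

The gap of this pair moves by 1.2 kcal/mol, which lies beyond the 0.8 kcal/mol that covers eight cases of ten; the order of the two holds, with the tert-butyl member the lower at M06-2X/def2-TZVP as at ωB97M-V/def2-TZVP.

How often such an estimate holds was counted on some computed cases of the class; for further cases it may hold less often.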